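`O=[N+]([O-])c1cccc([C:7]#[N+:2][N-:9][C:8](c2ccccc2)=[O:5])c1`

Which bonds have to be made and broken among C7, N2, N9, C8 and O5 in `O=[N+]([O-])c1cccc([C:7]#[N+:2][N-:9][C:8](c2ccccc2)=[O:5])c1>>O=[N+]([O-])c1cccc(-[c:7]2[o:5][c:8](-c3ccccc3)[n:9][n:2]2)c1`?

As drawn, from left to right, this step is a ring closure of an N-acyl nitrile imine to a 1,3,4-oxadiazole.

One bond forms, C7-O5, and none is drawn as breaking. The other three keep their atoms and change their order. C8-O5 drops to a single bond. N9-C8 rises to a double bond. C7-N2, triple in the reactant as drawn, drops to a double bond. The nitrogen-nitrogen bond is drawn single on both sides.

What does the reactant look like around these atoms? It is an open chain of five atoms, running C7, N2, N9, C8, O5. C7 has two neighbours: N2 and a carbon of a nitrophenyl ring, whose nitro group stands meta to C7. N2 carries a formal positive charge and N9 a formal negative charge. N9 has two neighbours, N2 and C8. C8 is a carbonyl carbon with three neighbours: O5, N9 and an unsubstituted phenyl ring. None of the five chain atoms bears a hydrogen.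

Which atoms meet? C7 and O5 are the two ends of the chain, so joining them closes a ring.

What is new in the product? It holds a five-membered ring with O5 between C7 and C8 and with the two nitrogens side by side. The nitrophenyl ring stays on C7 and the phenyl ring stays on C8. N2 and N9 carry no formal charge.

Both barriers count from the reactant at its lowest located minimum, at B3LYP-D3(BJ)/def2-SVP in the gas phase, with geometries and harmonic frequencies of that level; in this class one molecule passes through the saddle point. The energy that vibrations keep at absolute zero, the zero-point energy, differs between starting point and saddle point: that difference is added. This reaction's barrier: 6.2 kcal/mol in electronic energy, 5.8 kcal/mol with zero-point energy; the correction is -0.4 kcal/mol. 97 reactions of the class are counted: their median correction is -0.4 kcal/mol, and four of five run from -0.5 kcal/mol to -0.3 kcal/mol. Taking 0.4 kcal/mol off the electronic barrier of each of these reactions gave the one with zero-point energy to within 0.1 kcal/mol in at least four cases in five: the margin to keep. 6.2 kcal/mol less 0.4 kcal/mol leaves 5.8 kcal/mol; computed: 5.8 kcal/mol; the gap, 0.0 kcal/mol, lies inside the margin.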